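In `COC(=O)[c:6]1nc[cH:7][n:4][n:3]1.OC[C:2]#[CH:8]>>COC(=O)[c:6]1nc[cH:7][cH:8][c:2]1CO.[N:4]#[N:3]`, the ester group, a methyl carboxylate, sits on ring carbon C6, which is bonded to N3 and to an unlabelled ring nitrogen; C7 carries one hydrogen and is bonded to N4 and to an unlabelled ring CH; on the alkyne, C2 bears the hydroxymethyl group and the terminal carbon C8 bears one hydrogen.

The step drawn here, read from left to right, is a Diels-Alder reaction of a triazine or pyridazine with an alkyne in which dinitrogen leaves in the same kinetic step. From the saddle point the path followed at this level leads down to the aromatic ring and dinitrogen and passes the bicyclic adduct's geometry without stopping at a minimum.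

On the left stand two molecules: the triazine ester, a six-membered ring of three carbons and three nitrogens with N3 and N4 adjacent, and propargyl alcohol. On the right stand a pyridine ester and dinitrogen. The pyridine ring consists of C6, C2, C8, C7, the unlabelled CH and the unlabelled nitrogen, and its ester and hydroxymethyl groups stand on neighbouring ring carbons. Two carbon-carbon bonds are new on the product side: C6-C2 forms and C7-C8 forms. Two ring bonds of the triazine are gone: C6-N3 breaks and N4-C7 breaks. The atoms N3 and N4 are the two atoms of dinitrogen. The alkyne carbons C2 and C8 are neighbouring members of the pyridine ring, between C6 and C7.

By reaction energy is meant the difference between the separate, relaxed molecules of the two sides; all energies are electronic energies in the gas phase; the two levels differ in how the energy is computed, not in the structures: the geometries are those of B3LYP-D3(BJ)/def2-SVP. For this step the calculation gives a reaction energy of -108.7 kcal/mol at B3LYP-D3(BJ)/def2-SVP and of -108.8 kcal/mol at ωB97M-V/def2-TZVP: the reaction energy shifts by -0.1 kcal/mol. For this class (156 counted steps), the shift has its median at -2.1 kcal/mol; -3.2 kcal/mol to -1.1 kcal/mol holds eight of ten; this step is among those counted and lies over that span. On a further step of the class, take 2.1 kcal/mol off its reaction energy at B3LYP-D3(BJ)/def2-SVP to estimate the one at ωB97M-V/def2-TZVP, give or take 1.1 kcal/mol (how far that span reaches from its median); what the margin covers is the shift's spread among the counted steps, not the error of either level. For this step the rule yields -108.7 kcal/mol less 2.1 kcal/mol, that is -110.8 kcal/mol; the value computed at ωB97M-V/def2-TZVP is -108.8 kcal/mol; the difference, 2.0 kcal/mol, is outside the margin.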